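Let us start with what is on the board. One partner, `C/[N:6]=[N+:9](\C)[N-:1]C(C)=O`, is a chain of three nitrogens. N1 at one end carries an acetyl group and the negative formal charge, N9 in the middle carries a methyl group and the positive formal charge, and N6 at the other end carries a methyl group. N6 and N9 share a double bond as we draw it. The other partner, `[CH:8]#[C:5]C1OCCO1`, is a terminal alkyne that ends in a five-membered ring with two oxygens. That ring hangs on C5, and C8 carries only a hydrogen.

Each end of the nitrogen chain has to find one alkyne carbon, and we can pair them in two ways. On path 1 the new bonds are N6-C8 and N1-C5, giving `CC(=O)[N:1]1[C:5](C2OCCO2)=[CH:8][N:6](C)[N:9]1C`. On path 2 the new bonds are N6-C5 and N1-C8, giving `CC(=O)[N:1]1[CH:8]=[C:5](C2OCCO2)[N:6](C)[N:9]1C`. Each product is a five-membered ring of three nitrogens and two carbons. In both paths two bonds form, N6-N9 drops to a single bond and C5-C8 drops from a triple to a double bond. All that separates the paths is which end of the chain meets which carbon.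

What would one expect from the structures alone? The forecaster reasoned that the acetyl group on N1 would be larger and more rigid than the methyl group on N6. It reasoned that N1 next to C5 would put two encumbering groups on adjacent ring atoms. The forecaster judged that path 2 would pair N1 with the unsubstituted C8 as the less encumbered arrangement. The forecaster argued that the acetyl group would pull the negative charge of N1 into the carbonyl, and that N6 would keep more nucleophilic character. It thought that the ring on C5 would withdraw electrons inductively and make C5 the more electrophilic alkyne carbon, but that ranking is probably mistaken, as such a pull tends to make the far carbon, C8, the more electrophilic one. From its own ranking, the forecaster reasoned that N6 should seek out C5, and that N1 would close onto C8. Both arguments would point the same way. The forecaster expected that path 2 would have the lower barrier.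

The level is ωB97M-V/def2-TZVP//B3LYP-D3(BJ)/def2-SVP in the gas phase and the energies are given in electronic energy, unless something else is named; a barrier is counted from the complex of the two partners. The blind forecast that path 2 would have the lower barrier does not hold: the barrier in electronic energy above the complex of the two partners at ωB97M-V/def2-TZVP//B3LYP-D3(BJ)/def2-SVP in the gas phase on path 1, 20.6 kcal/mol, and that on path 2, 20.0 kcal/mol, are about the same.

Now we walk each path to its saddle point and look at the bonds in the making. For these we use one yardstick: the bond orders are of Wiberg's kind, in the IAO basis, at B3LYP-D3(BJ)/def2-SVP.

We take path 1, where N6 reaches for C8 and N1 reaches for C5. N6-C8 at the transition state of path 1, 2.03 Å, is shorter than N1-C5, 2.26 Å. In bond order, N6-C8 has covered 34% of the way to its product bond order at the transition state of path 1, and N1-C5 has covered 27% of the way to its product bond order.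

Path 2 swaps the partners, with N6 reaching for C5 and N1 reaching for C8. N6-C5 at the transition state of path 2, 2.24 Å, is longer than N1-C8, 2.06 Å. On the same scale, N6-C5 has covered 27% of the way to its product bond order at the transition state of path 2, and N1-C8 has covered 34% of the way to its product bond order.

Where do the two saddle points stand along their paths? The transition state is early in both paths.

Now we set the two barriers side by side. The barrier in electronic energy above the complex of the two partners at ωB97M-V/def2-TZVP//B3LYP-D3(BJ)/def2-SVP in the gas phase of path 2 and that of path 1 lie 0.6 kcal/mol apart, which counts as about the same. Path 2 and path 1 lie too close to name a winner.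

We can go on to the two ring products at the far end of each path. The reaction energy in electronic energy between the minima at the two ends of the path at ωB97M-V/def2-TZVP//B3LYP-D3(BJ)/def2-SVP in the gas phase on path 1, -49.4 kcal/mol, and that on path 2, -50.1 kcal/mol, are about the same.

One further look goes to the barriers from the method that gave us the geometries. Path 1 has a 16.3 kcal/mol barrier in electronic energy above the complex of the two partners at B3LYP-D3(BJ)/def2-SVP in the gas phase on path 1. Path 2 has a 15.5 kcal/mol barrier in electronic energy above the complex of the two partners at B3LYP-D3(BJ)/def2-SVP in the gas phase on path 2.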